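The groups on and next to the reacting atoms can be read straight from the drawing: `O=C1CC[N+:4](=[CH2:3])[N-:5]1.Fc1ccc([C:7]#[CH:9])cc1>>O=C1CC[N:4]2[CH2:3][CH:9]=[C:7](c3ccc(F)cc3)[N:5]12`. C3 is a methylene end, double-bonded to N4, a ring nitrogen with a positive formal charge. N5 has a negative formal charge and is joined to N4 and to the carbonyl carbon of the ring. That ring has five atoms. On the alkyne, C7 carries the para-fluorophenyl group and C9 carries a hydrogen.

Which bonds must change? Two bonds form, C3-C9 and N5-C7. C3-N4 drops to a single bond. C9-C7 is a triple bond on the left and a double bond on the right. The product has a new ring of five atoms, which shares the bond between the two nitrogens with the old ring.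

The step drawn here, read from left to right, is a 1,3-dipolar cycloaddition of an azomethine imine to an alkyne.

Where do the energies come from? The saddle point and the minima on both sides were optimised at B3LYP-D3(BJ)/def2-SVP, and every other level here is a single point on those geometries. Energies are given in electronic energy at B3LYP-D3(BJ)/def2-SVP in the gas phase and a barrier is counted from the separated molecules, unless something else is named.

What does each change of level do to the barrier? Begin with the dispersion term: at B3LYP-D3(BJ)/def2-SVP, in electronic energy, the D3(BJ) dispersion term lowers the barrier, counted from the separated molecules, by 8.8 kcal/mol. Next comes a change of basis set: with B3LYP-D3(BJ)/def2-SVP as the reference, B3LYP-D3(BJ)/6-31G(d)//B3LYP-D3(BJ)/def2-SVP moves the barrier, counted from the separated molecules, by no more than 1.0 kcal/mol, in electronic energy in the gas phase: the two values count as about the same. Two levels remain, each with a functional and a basis set of its own. For the first of them, with B3LYP-D3(BJ)/def2-SVP as the reference, M06-2X/6-311+G(d,p)//B3LYP-D3(BJ)/def2-SVP gives a barrier, counted from the separated molecules, that is 4.7 kcal/mol higher, in electronic energy in the gas phase. For the second, with B3LYP-D3(BJ)/def2-SVP as the reference, ωB97X-D/6-311+G(d,p)//B3LYP-D3(BJ)/def2-SVP gives a barrier, counted from the separated molecules, that is 5.3 kcal/mol higher, in electronic energy in the gas phase.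

How high, then, is the barrier at each level? Keeping the structures of the saddle point and of the minima on both sides as B3LYP-D3(BJ)/def2-SVP gave them, the barrier in electronic energy above the separated molecules in the gas phase is 3.2 kcal/mol at B3LYP-D3(BJ)/def2-SVP, 12.0 kcal/mol at B3LYP/def2-SVP, 2.2 kcal/mol at B3LYP-D3(BJ)/6-31G(d), 7.9 kcal/mol at M06-2X/6-311+G(d,p) and 8.5 kcal/mol at ωB97X-D/6-311+G(d,p).

And what separates the two sides of the drawing? The calculation assigns the step a -60.0 kcal/mol reaction energy at B3LYP-D3(BJ)/def2-SVP in the gas phase, in electronic energy, between the separate, relaxed molecules of the two sides. Dropping the dispersion term leaves a -51.9 kcal/mol reaction energy at B3LYP/def2-SVP//B3LYP-D3(BJ)/def2-SVP in the gas phase, in electronic energy, between the separate, relaxed molecules of the two sides. The change of basis set brings a -59.4 kcal/mol reaction energy at B3LYP-D3(BJ)/6-31G(d)//B3LYP-D3(BJ)/def2-SVP in the gas phase, in electronic energy, between the separate, relaxed molecules of the two sides. The two remaining levels give, in turn, a -56.3 kcal/mol reaction energy at M06-2X/6-311+G(d,p)//B3LYP-D3(BJ)/def2-SVP in the gas phase, in electronic energy, between the separate, relaxed molecules of the two sides and a -58.8 kcal/mol reaction energy at ωB97X-D/6-311+G(d,p)//B3LYP-D3(BJ)/def2-SVP in the gas phase, in electronic energy, between the separate, relaxed molecules of the two sides.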